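Start with the two pairs as drawn. The methyl member begins from `C[C:9]#[N+:7][S-:3]` and the cyanomethyl member from `N#CC[C:9]#[N+:7][S-:3]`, and both meet the same alkene, `C[C:1](C)=[CH:2]OC(F)(F)F`. Each nitrile sulfide carries its group on C9, at one end of the chain C9, N7, S3. The alkene has a trifluoromethoxy group on C2 and two methyl groups on C1. C9-C2 forms and S3-C1 forms, so the two ends of the nitrile sulfide close onto the alkene. The product in both members is a five-membered ring. The group that is changed sits on an atom that gains a bond, and in the cyanomethyl member a methylene stands between C9 and the cyano group.

The forecaster pictured the alkene giving electrons into the empty orbital of the dipole, mostly at C9. The forecaster reasoned that the cyano group would pull on C9 through the methylene and lower that orbital. It expected C9 to be a better acceptor in the cyanomethyl member, and it expected that member to have the lower barrier. The saturated spacer should weaken this pull, and the forecaster concluded that the gap between the two barriers would be limited.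

The level is ωB97M-V/def2-TZVP//B3LYP-D3(BJ)/def2-SVP in the gas phase and the energies are given in electronic energy, unless something else is named; a barrier is counted from the separated molecules. On the two barriers, the blind forecast that the cyanomethyl member would have the lower barrier holds: the barrier in electronic energy above the separated molecules at ωB97M-V/def2-TZVP//B3LYP-D3(BJ)/def2-SVP in the gas phase for the cyanomethyl member, 8.9 kcal/mol, is lower than that for the methyl member, 12.7 kcal/mol. The blind forecast of 1.5 kcal/mol for the gap by which the cyanomethyl member would lie below the other, both barriers taken in electronic energy above the separated molecules at ωB97M-V/def2-TZVP//B3LYP-D3(BJ)/def2-SVP in the gas phase, came out 2.3 kcal/mol too small. With methyl on C9 in place of cyanomethyl, the barrier in electronic energy above the separated molecules at ωB97M-V/def2-TZVP//B3LYP-D3(BJ)/def2-SVP in the gas phase of the methyl member lies 3.8 kcal/mol above that of the cyanomethyl member.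

What happens at the reacting atoms in the two transition states? The bonds to ask about are C9-C2, at the carbon that carries the changed group, and then S3-C1 at the other end of the dipole. The bond orders are of Wiberg's kind, in the IAO basis, at B3LYP-D3(BJ)/def2-SVP. In the calculation, the transition state is early in both members. Bond by bond, the two members are about the same in the mean share of their change in bond order that the two forming bonds have made, the share of its change in bond order that C9-C2 has made, the share of its change in bond order that S3-C1 has made and the synchronicity, all at the transition state.

At the end of the step, with the ring closed, the reaction energy in electronic energy between the separate, relaxed molecules of the two sides at ωB97M-V/def2-TZVP//B3LYP-D3(BJ)/def2-SVP in the gas phase for the cyanomethyl member, -56.3 kcal/mol, is lower than that for the methyl member, -48.1 kcal/mol. For the barriers once more, the barrier in electronic energy above the separated molecules at B3LYP-D3(BJ)/def2-SVP in the gas phase for the cyanomethyl member, 3.8 kcal/mol, is lower than that for the methyl member, 7.7 kcal/mol.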